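The alcohol `C[CH2:6][OH:1]` carries a methyl group and the hydroxyl oxygen O1 on C6, and H6 sits on that same carbon while H1 sits on O1. In the imine `Clc1cccc([N:3]=[CH2:8])c1`, the methylene end C8 is doubly bonded to N3, and N3 bears an aryl ring with a chlorine meta to it. The reaction as drawn is `C[CH2:6][OH:1].Clc1cccc([N:3]=[CH2:8])c1>>C[CH:6]=[O:1].Clc1cccc([NH:3][CH3:8])c1`. The step drawn here, read from left to right, is an uncatalysed transfer of two hydrogens from an alcohol to an imine. The bond H6-C8 forms and H1-N3 forms, while H6-C6 breaks and O1-H1 breaks; C6-O1 rises to a double bond and C8-N3 drops to a single bond.

The forecaster reasoned that no metal or acid would help either partner. It reasoned that the transfer should be costly because the carbon-hydrogen bond at C6 would be strong and C8 would be only modestly electrophilic. The forecaster expected H1-N3 to change ahead of H6-C8, since H1 should be acidic and N3 basic. The forecaster thought that the hydride motion to C8 would set the barrier. Both transfers should stand partly made at the saddle, so the transition state should lie in the middle of the path. A single saddle with no intermediate was expected, and the path should run in one stage.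

Unless something else is named, an energy here is an electronic energy at B3LYP-D3(BJ)/def2-SVP in the gas phase and a barrier is counted from the complex of the two partners. By bond order is meant the Wiberg bond order in the IAO basis. The atoms to watch are H1 and H6. 3% of the way along the stretch of the path in which the bonds change, the electronic energy at B3LYP-D3(BJ)/def2-SVP in the gas phase lies 10.7 kcal/mol above the complex of the two partners; H6-C8 measures 1.92 Å (bond order 0.05), H1-N3 measures 1.67 Å (0.13), H6-C6 measures 1.11 Å (0.89), O1-H1 measures 0.98 Å (0.74).

Where does the transition state lie? The transition state is reached at 53% of the stretch of the path in which the bonds change. How do the four bonds stand at that point? 53% of the way along the stretch of the path in which the bonds change, the electronic energy at B3LYP-D3(BJ)/def2-SVP in the gas phase lies 27.5 kcal/mol above the complex of the two partners; H6-C8 measures 1.50 Å (bond order 0.35), H1-N3 measures 1.19 Å (0.54), H6-C6 measures 1.28 Å (0.57), O1-H1 measures 1.29 Å (0.35). For the saddle's place, the blind forecast that the transition state would be central holds: early or late is judged here by the bond orders: on average the four forming and breaking bonds have come 48% of their way at the transition state (early under 40%, late over 60%), which makes it central; the place on the way, in per cent of the stretch, is a second measure. For the climb to this point the calculation gives a 33.8 kcal/mol barrier above the complex of the two partners, in electronic energy at ωB97M-V/def2-TZVP//B3LYP-D3(BJ)/def2-SVP in the gas phase, next to a 27.5 kcal/mol barrier above the complex of the two partners, in electronic energy at B3LYP-D3(BJ)/def2-SVP in the gas phase. The blind forecast of 35.0 kcal/mol for the barrier in electronic energy above the complex of the two partners at B3LYP-D3(BJ)/def2-SVP in the gas phase was 7.5 kcal/mol too high.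

How many stages does the path have? The blind forecast that the path would run in one stage holds: the path runs in one stage. In what sequence do H1-N3 and H6-C8 change? The forecast that H1-N3 would change before H6-C8 along the path has the numbers leaning in its favour: they put H1-N3 ahead, though not by enough on every measure for a firm call. At the transition state, H6-C8 is less advanced than H1-N3.

Next in view are C8 and N3, the atoms that receive H6 and H1. 97% of the way along the stretch of the path in which the bonds change, the electronic energy at B3LYP-D3(BJ)/def2-SVP in the gas phase lies 4.0 kcal/mol above the complex of the two partners; H6-C8 measures 1.11 Å (bond order 0.87), H1-N3 measures 1.02 Å (0.82), H6-C6 measures 1.85 Å (0.07), O1-H1 measures 1.69 Å (0.07). From the point at 97% of that stretch the energy has 17.3 kcal/mol yet to fall to the minimum at the product end of the path. The balance is a reaction energy that comes to -13.3 kcal/mol between the minima at the two ends of the path, in electronic energy at B3LYP-D3(BJ)/def2-SVP in the gas phase.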